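I start at the reactant end, where nothing has changed yet. Two molecules lie side by side. One is `Br[C:2]#[N+:7][O-:9]`, a chain of bromine, carbon, nitrogen and oxygen, with a formal plus on N7 and a formal minus on O9. The other is `C[C:3]1=[CH:4]CCCC1=O`, a six-membered ring that holds a ketone and, next to it, a double bond. C3 of that double bond bears a methyl group and is joined to the carbonyl carbon. C4 bears a hydrogen.

Now I look at the product, `C[C@@:3]12C(=O)CCC[C@@H:4]1[O:9][N:7]=[C:2]2Br`. I go through the differences one by one. C2-C3 forms. O9-C4 forms. C3-C4 drops to a single bond. C2-N7 drops to a double bond. The bromine stays on C2, the methyl group stays on C3. The new ring shares the C3-C4 edge with the old ring. I count its atoms: C2, C3, C4, O9, N7. That makes five, and the reacting atoms at the transition state form a ring of five atoms as well.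

So I have my questions. How high is the climb? Where on the path does the transition state lie? Do the bonds change in one go or in separate stages? Where do the two new bonds stand near the top, and where near the end?

I fix my conventions before I take any number. For the energies: unless something else is named, an energy here is an electronic energy at B3LYP-D3(BJ)/def2-SVP in the gas phase, and a barrier is counted from the complex of the two partners. For the bonds: by bond order is meant the Wiberg bond order in the IAO basis.

I begin with the shape of the path as a whole. In the calculation, along the path the bonds change in one stage. I commit to that and move on.

Next I walk toward the top and look at the two gaps that must close, from C2 to C3 and from O9 to C4. On the way up, at 24% of the stretch of the path in which the bonds change the electronic energy at B3LYP-D3(BJ)/def2-SVP in the gas phase is 11.3 kcal/mol above the complex of the two partners, with C2-C3 at 2.38 Å (bond order 0.17), O9-C4 at 2.34 Å (0.17).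

Where is the top itself? The computed path shows that the transition state lies at 31% of the stretch of the path in which the bonds change. And judged by how far the bond changes have come, the transition state is early.

How high is it there? The path's own saddle point stands for a barrier in electronic energy above the complex of the two partners at B3LYP-D3(BJ)/def2-SVP in the gas phase that comes to 11.7 kcal/mol. A single-point energy on the same geometries yields a barrier in electronic energy above the complex of the two partners at ωB97M-V/def2-TZVP//B3LYP-D3(BJ)/def2-SVP in the gas phase that comes to 14.7 kcal/mol.

I go past the top and ask how far along each new bond reaches its midpoint. For the carbon-carbon bond, C2-C3 is half changed at 51% of the stretch of the path in which the bonds change. For the oxygen-carbon bond, O9-C4 is half changed at 53% of that stretch.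

What remains is the product end. I want to see the same two contacts there, their lengths and their bond orders, and where the energy now stands against the complex. Close to the end of the stretch, at 97% of the stretch of the path in which the bonds change the electronic energy at B3LYP-D3(BJ)/def2-SVP in the gas phase is 29.0 kcal/mol below the complex of the two partners, with C2-C3 at 1.60 Å (bond order 0.90), O9-C4 at 1.60 Å (0.83).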